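`O=[C:5](Nc1ccc2c([nH]nc2/C=C/c2ccccn2)c1)[CH2:4][C:2]([NH:6][c:1]1[c:7](c(c(c(c1F)F)F)F)F)=[O:8]`

How high is the barrier to turning the amide bond C2-N6 in this molecule? The answer starts from the drawing: `O=[C:5](Nc1ccc2c([nH]nc2/C=C/c2ccccn2)c1)[CH2:4][C:2]([NH:6][c:1]1[c:7](c(c(c(c1F)F)F)F)F)=[O:8]`. No bond forms or breaks: this is a rotation around the carbon-nitrogen bond in an N-aryl amide. The moving part is C2-N6, which joins the carbonyl carbon C2, double-bonded to O8, to N6, and N6 carries H6 and the fully fluorinated ring through C1. On its other side, C2 is bonded to the methylene C4, which leads to a second carbonyl carbon, C5, and through its amide nitrogen to an indazole with a pyridyl vinyl arm. The source of both geometries and energies is the neural network potential OrbMol v2.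

The forecaster read C2-N6 as a bond with partial double character, fed by the lone pair on N6 into the carbonyl, and took the barrier as the cost of breaking that overlap at a perpendicular saddle. The start was taken with the ring at C1 beside O8 and H6 pointing away. An aryl group on nitrogen seemed to cheapen the turn, and the fluorines made this ring strongly electron-poor, leaving N6 giving less to C2 at the start while the freed lone pair found help from the ring at the saddle. The ortho fluorines, one of them on C7, were judged to twist the ring out of the amide plane, at little cost at the saddle. Working the other way, the forecaster allowed H6 a weak hydrogen bond to the carbonyl on C5 at the start, a contact lost on rotation and strengthened by the acidity that the ring lent H6, and the mildly withdrawing methylene C4 was thought to strengthen the amide resonance slightly. Balancing these, the forecaster committed to a barrier somewhat under that of a simple secondary amide and to an axis stretched towards a single bond at the saddle.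

The calculation is best read energy first. The zero is the starting form, with gas-phase electronic energy. The turn takes a climb of 15.2 kcal/mol to the saddle point. The path was traced from one starting conformer. The guess for the barrier, 15.0 kcal/mol, came out 0.2 kcal/mol too low. The end minus the start comes to 0.7 kcal/mol, and the two count as level.

The geometry comes next, starting with what faces the carbonyl oxygen. The side of O8 is held by C1 in the first minimum and by H6 in the second minimum. The torsion angle O8-C2-N6-H6 goes from about 170° in the first minimum to 57° at the transition state and to about -5° in the second minimum. The torsion angle O8-C2-N6-C1 is about 5° in the first minimum, -69° at the saddle and about -165° in the second minimum. At the transition state C1 and H6 straddle the carbonyl plane and lean toward O8. The axis itself is the next thing to read. In the first minimum C2-N6 is 1.37 Å, at the transition state 1.46 Å, in the second minimum 1.37 Å. Against the forecast, the forecast of 1.42 Å for the axis at the saddle point came out 0.04 Å too short. At the transition state C2-O8 comes to 1.20 Å; it is 1.22 Å in the first minimum and 1.21 Å in the second minimum.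

A full answer also names what moves beside the axis, on the methylene side and on the ring side. A turn about C4-C2 comes with the motion: the torsion angle C5-C4-C2-O8 passes from about 55° through 16° at the saddle to about 90°. A turn about N6-C1 comes with the motion: the tilt about N6-C1, counted from flat, reads about 35° at the saddle point, against about 60° in the first minimum and about 85° in the second minimum. The potential was trained to match ωB97M-V/def2-TZVPD. The sum of the three bond angles at N6 moves from 359° through about 335° at the saddle point to 358°. Just one of the two paths over the top was computed.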